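What could the forecaster see, and what could it not? It was shown the structures, the bonds that change, the level, the medium and the questions asked. It was shown none of the numbers of the calculation. Nothing in a drawing gives a length or an energy. The step in front of it is `CC(C)[C:1]1([N+:7](C)(C)[O-:8])CC[CH2:4]1>>CC(C)[C:1]1=[CH:4]CC1.C[N:7](C)[OH:8]`. The step drawn here, read from left to right, is a Cope elimination.

What does the drawing itself say? On the left stands one molecule built on a four-membered ring of carbon atoms. C1 in that ring carries an isopropyl group and N7, which bears two methyl groups and O8. N7 has a formal positive charge and O8 a formal negative one. The neighbouring ring carbon C4 carries H4. On the right stand two molecules. H4-O8 forms, H4-C4 breaks and C1-N7 breaks. C4-C1 rises to a double bond, and the ring keeps its four atoms. The other molecule is neutral, with N7 bearing its two methyl groups and O8, and with O8 bearing the former H4.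

How high should the barrier be? The forecaster reasoned that O8 would act as a good internal base. It reasoned too that the nitrogen would be a good leaving group because its positive charge would be discharged as C1-N7 broke. The forecaster argued that a double bond inside the four-membered ring would be costly, and it thought that aligning H4 with N7 on the puckered ring would take away some geometric freedom. It concluded that the barrier should stand somewhat above that of an open-chain case.

What should the transition state look like? The forecaster pictured a balanced and central geometry. It reasoned that the cost of the ring double bond would keep the saddle point from being early, and it reasoned that the departure of the nitrogen from the quaternary C1 would keep the saddle point from being late. The forecaster expected C1-N7 to be stretched well beyond its normal length. It expected H4 to be partly transferred, with H4-C4 clearly lengthened.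

Now the calculation, beginning with the energy of the step. The setting, unless another is named: electronic energy, ωB97M-V/def2-TZVP//B3LYP-D3(BJ)/def2-SVP, the gas phase, with a barrier measured from the minimum at the reactant end of the path. Across the whole step the calculation finds a reaction energy that comes to -0.4 kcal/mol between the minima at the two ends of the path, in electronic energy at ωB97M-V/def2-TZVP//B3LYP-D3(BJ)/def2-SVP in the gas phase.

What height does the path reach on the way? Keeping the structures of the saddle point and of the minima on both sides as B3LYP-D3(BJ)/def2-SVP gave them, the barrier in electronic energy above the minimum at the reactant end of the path in the gas phase is 17.8 kcal/mol at B3LYP-D3(BJ)/def2-SVP, 20.9 kcal/mol at B3LYP-D3(BJ)/6-31G(d), 29.1 kcal/mol at M06-2X/6-31G(d), 19.5 kcal/mol at PBE0-D3(BJ)/def2-SVP and 27.7 kcal/mol at ωB97M-V/def2-TZVP. The blind forecast of 31.0 kcal/mol for the barrier in electronic energy above the minimum at the reactant end of the path at ωB97M-V/def2-TZVP//B3LYP-D3(BJ)/def2-SVP in the gas phase was 3.3 kcal/mol too high.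

What length does C1-N7 reach at the saddle point? The optimised structures have C1-N7 at 1.58 Å at the reactant end of the path and then C1-N7 at 2.25 Å at the transition state. The forecast of 2.05 Å for C1-N7 was 0.20 Å too short.

And the bond that H4 leaves? Along the same path the calculation has H4-C4 at 1.10 Å at the reactant end of the path and then H4-C4 at 1.29 Å at the transition state. The forecast of 1.38 Å for H4-C4 was 0.09 Å too long, which counts as a hit.

Where does H4 stand with respect to O8? The new bond comes out as H4-O8 at 1.31 Å, on the way to H4-O8 at 0.97 Å at the product end of the path.

What do the bonds look like in electronic terms at the saddle point? For this question, the bond orders are of Wiberg's kind, in the IAO basis and the charges are IAO charges, at B3LYP-D3(BJ)/def2-SVP. The saddle-point structure has H4-O8 with a bond order of 0.37 at the transition state, H4-C4 with a bond order of 0.52 and C1-N7 with a bond order of 0.33. Inside the ring stands C4-C1 with a bond order of 1.29. The bond order of C1-N7 at the transition state, 0.33, is smaller than that of H4-C4, 0.52.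

What of the two atoms that end up bonded through the moving hydrogen? The calculation starts them from O8 with a charge of -0.71 e at the reactant end of the path and H4 with a charge of 0.17 e. The transition state has O8 with a charge of -0.50 e at the transition state and H4 with a charge of 0.23 e.

Where on the path, then, does the saddle point lie? Each bond's progress can be stated as a share of its whole change. On the two sides of the moving hydrogen, H4-O8 has covered 43% of the way to its product bond order, and H4-C4 has covered 45% of the way to its product bond order. H4-C4 and H4-O8 are about equally far along at the transition state, and along the path H4-C4 and H4-O8 change together. For the carbon-nitrogen bond, C1-N7 has covered 61% of the way to its product bond order at the transition state. At the transition state, H4-C4 is less advanced than C1-N7. As for the course of the reaction, along the path the bonds change in one stage. The three forming and breaking bonds have made 50% of their change in bond order on average at the transition state. The blind forecast that the transition state would be central holds: the saddle point is central.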